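On seeing `[CH2:7]=[CH:5][CH2:2][O:3][c:6]1cc[cH:9][c:10](OC(C)=O)[cH:1]1` beside `[CH2:2]=[CH:5][CH2:7][C@@H:1]1[C:6](=[O:3])C=C[CH:9]=[C:10]1OC(C)=O`, the forecaster thought of a pericyclic shift of the allyl group from the ether oxygen to a neighbouring ring carbon. The drawn structures say what has to happen. O3-C2 breaks and C1-C7 forms, so the allyl group is turned end for end on its way to the ring. C1 is the ring carbon that stands between C6, which bears the ether oxygen, and C10, which bears the acetate group. In the product C1 is a saturated carbon and O3 belongs to a ketone.

The forecaster reasoned that the ring gives up its special stabilisation on the way to the dienone, and it reasoned that this alone would make the climb costly. It expected the boat shape of the saddle point to add to the cost, since the allyl end should overlap poorly with the ring carbon. It also expected the position of C1 next to the acetate-bearing carbon to make the approach of the allyl group harder, and it thought that any electronic help from the ester oxygen would weigh less than that. On the geometry, the forecaster pictured a breaking bond already stretched while the new bond would still be long. The forecaster judged that the reorganisation of the bonds should stand about midway, so the saddle point should lie centrally between the two sides.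

What has to be known to test this? The geometry comes before any energy. How long is the new carbon-carbon contact where the energy peaks? The optimised saddle point has a C1-C7 distance of 2.26 Å at the transition state, against a C1-C7 distance of 1.55 Å at the product end of the path. On that distance, the blind forecast of 2.25 Å for C1-C7 at the transition state came out 0.01 Å too short, which counts as a hit. And the bond to oxygen? It starts from an O3-C2 distance of 1.42 Å at the reactant end of the path and is found as an O3-C2 distance of 2.22 Å at the transition state. The forecast of 2.15 Å for O3-C2 came out 0.07 Å too short, which counts as a hit.

Distances alone do not tell how much bonding is left, and for that a convention is needed: by bond order is meant the Wiberg bond order in the IAO basis, by charge the IAO charge, at B3LYP-D3(BJ)/def2-SVP. For the two bonds in question the analysis yields a bond order of 0.34 for C1-C7 at the transition state and a bond order of 0.24 for O3-C2. What do these mean as shares of each bond's whole change? C1-C7 stands at 36% of its change in bond order, while O3-C2 stands at 75% of its change in bond order. The bonds that only change their order can be asked the same thing: the ketone in the making shows a bond order of 1.47 for C6-O3, and the allyl unit shows a bond order of 1.55 for C2-C5 and a bond order of 1.42 for C5-C7. Does charge move as the ether bond opens? The oxygen goes from O3 with a charge of -0.33 e at the reactant end of the path to O3 with a charge of -0.46 e at the transition state. Where, then, does the saddle point lie between the two ends? The two forming and breaking bonds have made 55% of their change in bond order on average. As to its place on the path, the blind forecast that the transition state would be central holds: the saddle point is central.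

There remains the height, and a height means nothing until its terms are fixed: unless something else is named, an energy here is an electronic energy at ωB97M-V/def2-TZVP on geometries from B3LYP-D3(BJ)/def2-SVP in the gas phase, and a barrier is counted from the reactant at its lowest located minimum. The path computed for this step runs through the boat saddle point. Where does the dienone end up relative to the ether? The two sides are separated by a reaction energy in electronic energy between the separate, relaxed molecules of the two sides at ωB97M-V/def2-TZVP//B3LYP-D3(BJ)/def2-SVP in the gas phase that comes to 7.0 kcal/mol. How far does a surrounding medium touch the climb? In the calculation, going from the gas phase to the SMD (solvation model based on density) continuum model of acetonitrile at B3LYP-D3(BJ)/def2-SVP, in electronic energy, lowers the barrier, counted from the reactant at its lowest located minimum, by 1.5 kcal/mol. How much does the answer depend on the functional chosen? One of the alternatives gives a barrier in electronic energy above the reactant at its lowest located minimum at B3LYP-D3(BJ)/def2-SVP in the gas phase that comes to 36.7 kcal/mol. Another gives a barrier in electronic energy above the reactant at its lowest located minimum at M06-2X/def2-TZVP//B3LYP-D3(BJ)/def2-SVP in the gas phase that comes to 44.8 kcal/mol. The third functional yields a barrier in electronic energy above the reactant at its lowest located minimum at ωB97M-V/def2-TZVP//B3LYP-D3(BJ)/def2-SVP in the gas phase that comes to 43.5 kcal/mol. For the height, the blind forecast of 38.0 kcal/mol for the barrier in electronic energy above the reactant at its lowest located minimum at ωB97M-V/def2-TZVP//B3LYP-D3(BJ)/def2-SVP in the gas phase came out 5.5 kcal/mol too low.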